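`CCC/[N:7]=[C:8](C)/[CH:5]=[C:3](/C)[O:6][C:4](C)=O`

Two bonds to track, N7-C4 and O6-C4, in this step: `CCC/[N:7]=[C:8](C)/[CH:5]=[C:3](/C)[O:6][C:4](C)=O>>CCC[N:7](/[C:8](C)=[CH:5]\[C:3](C)=[O:6])[C:4](C)=O`. The step drawn here, read from left to right, is a 1,5-shift of an acyl group from oxygen to nitrogen. On the left stands one open-chain molecule: an imine with its N7-C8 double bond, joined through C8-C5 to an enol acetate whose C5-C3 double bond carries O6 at C3. The right side is its isomer, also an open chain: a tertiary amide at N7 and a ketone with its C3-O6 double bond, linked through the C8-C5 double bond. New on the product side is N7-C4, a single bond from the nitrogen to the acetyl carbon. Gone is O6-C4, the single bond from that carbon to the enol oxygen. C4 is the carbonyl carbon of an acetyl group, with a methyl group on it. N7 bears a propyl group and ends with three single bonds, to the propyl carbon, C8 and C4. O6 has two single bonds on the left, to C3 and C4. N7 and O6 are the two ends of the chain N7, C8, C5, C3, O6, five atoms long. N7-C8 drops to a single bond, C8-C5 rises to a double bond, C5-C3 drops to a single bond, and C3-O6 rises to a double bond. The class is one in which one molecule becomes another; both reaction energies are differences between the reactant and the product, each at its lowest located minimum, product side less reactant side; a single level serves throughout, B3LYP-D3(BJ)/def2-SVP in the gas phase, for geometries and harmonic frequencies too; 298.15 K, every species an ideal gas at 1 atm. This step's reaction energy is -12.4 kcal/mol in electronic energy and -10.4 kcal/mol in free energy: a correction of +2.0 kcal/mol. The number of molecules stays the same, so translation and nearly all rotation carry over: the entropy term alone comes to +1.2 kcal/mol; zero-point energy and thermal enthalpy make up the other +0.8 kcal/mol of the correction. Whatever the class, over 14,077 computed steps in which one molecule becomes another, the largest with 26 non-hydrogen atoms, the corrections centre on a median of 0.0 kcal/mol, with four in five between -1.7 kcal/mol and +2.8 kcal/mol; without a class to go by, the estimate is the electronic reaction energy itself, give or take 2.8 kcal/mol. In this one class 156 steps are counted: median correction +1.4 kcal/mol, four fifths of them between +0.5 kcal/mol and +2.4 kcal/mol; this step lies inside that range. The reaction energy in free energy of a further step of this class is estimated by its electronic reaction energy plus 1.4 kcal/mol, the margin being 1.0 kcal/mol (how far that range reaches from its median); the margins told here describe the correction's spread, not the reaction energy's accuracy. Here the rule by the count of molecules leaves -12.4 kcal/mol as it stands, and the calculation gives -10.4 kcal/mol: a gap of 2.0 kcal/mol, inside that rule's margin of 2.8 kcal/mol. With the class's median instead, -12.4 kcal/mol plus 1.4 kcal/mol makes -11.0 kcal/mol, 0.6 kcal/mol away from the computed -10.4 kcal/mol, inside the class's margin of 1.0 kcal/mol; on this step the class's rule is the closer of the two.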